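`C=[C:8]([OH:1])[C:5](N)=[C:4](C)C`

The reacting atoms of this step carry a hydroxyl group on C8, an amino group on C5 and two methyl groups on C4, and a methylene end is double-bonded to C8: `C=[C:8]([OH:1])[C:5](N)=[C:4](C)C>>C=[C:8]=[C:5](N)[C:4](C)(C)[OH:1]`. The bonds that change in this step: a carbon-oxygen bond forms, a carbon-oxygen bond breaks, a carbon-carbon single bond becomes a double bond and a carbon-carbon double bond becomes a single bond; the members of its class, steps that start from one molecule, drawn from two public data sets and recomputed here, share this pattern. For the class it counts which bonds change and which of them share an atom, nothing else in the molecule; no member has more than 10 non-hydrogen atoms.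

What is the starting molecule? It is a diene: a chain of four carbons with one double bond from the methylene end to C8, a second from C5 to C4, and a single bond between C8 and C5. The hydroxyl group on C8 makes one double bond an enol, and the amino group on C5 makes the other an enamine.

Which bonds change, and between which atoms? The C8-O1 bond breaks and the new C4-O1 bond forms, so the hydroxyl group changes carbon, from C8 to C4. C5-C4 drops to a single bond and C5-C8 rises to a double bond. At the saddle point the reacting atoms O1, C8, C5 and C4 form a ring of four atoms.

What is new in the product? C4 is now the saturated carbon of a tertiary alcohol, bearing the hydroxyl group and both methyl groups. C8 bears no oxygen and is the middle carbon of an allene, with C5 and its amino group at one end.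

The geometries come from B3LYP-D3(BJ)/def2-SVP; the barriers, electronic energies in the gas phase, count from the minimum at the reactant end of the path.

From B3LYP-D3(BJ)/def2-SVP to ωB97M-V/def2-TZVP this step's barrier goes from 76.9 kcal/mol to 75.3 kcal/mol: by -1.6 kcal/mol. The class's own record, 302 steps computed alike: a median move of +0.7 kcal/mol, eight of ten from -1.5 kcal/mol to +4.4 kcal/mol: this step lies under the lower end of that span. The class's median move, +0.7 kcal/mol, is smaller than the allowance, so it is the allowance that counts; for a next step of this class computed alike, add the class's median to its barrier at B3LYP-D3(BJ)/def2-SVP and allow 3.7 kcal/mol either way for the barrier at ωB97M-V/def2-TZVP: of the steps counted, eight of ten or more bear that out. Two distances for this step: 1.6 kcal/mol between its barriers at B3LYP-D3(BJ)/def2-SVP and at ωB97M-V/def2-TZVP as they stand, 2.3 kcal/mol once the median is added (77.6 kcal/mol): the latter is within the allowance; for this one step adding the median widens the miss; the allowance is the longer of the span's two sides from the median, so a step beyond the end nearer the median can still lie within the allowance. This step belongs to the 302 steps counted.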